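Start at the reacting atoms in `COc1ccc([CH2:5][C:7]Cl)cc1>>COc1ccc(/[CH:5]=[CH:7]/Cl)cc1`: C7 carries a chlorine and C5, while C5 next to it carries the aryl ring, H5 and a second hydrogen.

The step drawn here, read from left to right, is a 1,2-shift of hydrogen in a singlet carbene.

The left-hand molecule is a neutral carbene with no formal charge anywhere. Its carbene centre is C7, which has two neighbours as drawn, C5 and the chlorine, and bears no hydrogen. The chlorine is the one atom other than carbon and hydrogen attached directly to a reacting atom. C5 is a methylene carbon with four neighbours: C7, a ring carbon, H5 and the unnamed hydrogen. The aryl ring is a benzene ring with two substituents para to each other. One is the methoxy group, joined through its oxygen; the other is the chain that runs through C5 to C7. The methoxy group stands on the ring carbon opposite the one bearing C5, and it is attached to neither reacting atom.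

Left and right hold the same atoms, so nothing enters or leaves. Three bonds change, all between named atoms. H5-C5 breaks. H5-C7 forms. C5-C7, drawn single on the left, rises to a double bond. The methoxy group, the ring, the bond from C5 to the ring, the bond from C7 to chlorine and the bond from C5 to the unnamed hydrogen appear unchanged on the right.

New in the product is the C5-C7 double bond: C5 bears the aryl ring and one hydrogen, C7 bears the chlorine and the former H5, and the aryl ring and the chlorine stand trans across it.

In this class one molecule passes through the saddle point; level, geometries and harmonic frequencies: B3LYP-D3(BJ)/def2-SVP; an ideal gas, 298.15 K, 1 atm; barriers count from the reactant at its lowest located minimum.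

From electronic to Gibbs free energy a barrier adds three changes: zero-point energy, thermal enthalpy, and entropy times minus the temperature.

The barrier goes from 7.3 kcal/mol in electronic energy to 6.7 kcal/mol in free energy: by -0.6 kcal/mol.

117 reactions of the class are counted: their median correction is -1.6 kcal/mol, and four of five run from -2.6 kcal/mol to -0.8 kcal/mol; here it lies over that range.

What to try on a further reaction of the class: take off 1.6 kcal/mol, allow a margin of 1.0 kcal/mol; at least four cases in five stayed inside that.

Here: 7.3 kcal/mol less 1.6 kcal/mol leaves 5.7 kcal/mol, against 6.7 kcal/mol computed: 1.0 kcal/mol apart, inside the margin; the margin is the longer of that range's two sides from the median, so a reaction beyond the end nearer the median can still lie inside it.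

How often such an estimate holds was counted on some computed cases of the class; for further cases it may hold less often.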